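The bonds to make and break, labels as drawn: `c1ccc([C:7]#[N+:5][CH2-:8])cc1.C[C@@H](Br)[CH:3]=[O:4]>>C[C@@H](Br)[C@@H:3]1[C:7](c2ccccc2)=[N:5][CH2:8][O:4]1`. As drawn, from left to right, this step is a 1,3-dipolar cycloaddition of a nitrile ylide to a carbonyl group. Made: C7-C3 and C8-O4, each a new bond on the right with no counterpart on the left. Broken outright: none, as drawn. C3-O4 drops to a single bond. On the left, the molecule with the phenyl ring is the nitrile ylide: the ring hangs on C7, a triple bond joins C7 to N5, and a single bond joins N5 to the methylene end C8. Its formal charges are plus on N5 and minus on C8. The other molecule on the left is an aldehyde: C3 carries one hydrogen and a double bond to O4, and its remaining neighbour is a stereocentre bearing bromine, a methyl group and a hydrogen. On the right stands one neutral molecule with a five-membered ring, running C3, C7, N5, C8, O4 and back to C3. C7 and N5 are drawn with a double bond between them, and the phenyl ring is on C7. Both formal charges are gone, and C8 has its two hydrogens. C3 has four different neighbours on this side: O4, C7, its hydrogen and the bromine-bearing carbon. It is drawn as a new stereocentre. Each reaction energy is taken between the separate, relaxed molecules of the two sides; electronic energies in the gas phase are used throughout; one set of geometries, optimised at B3LYP-D3(BJ)/def2-SVP, serves both levels. This step's reaction energy is -49.0 kcal/mol at B3LYP/def2-SVP and -57.4 kcal/mol at B3LYP-D3(BJ)/def2-SVP; that is a shift of -8.4 kcal/mol. For this class (51 counted steps), the same change of level shifts the reaction energy by -7.0 kcal/mol in the median, by -8.4 kcal/mol to -4.8 kcal/mol in eight of ten; this step is among those counted and lies at the lower end of that span. For a further step of this class, take 7.0 kcal/mol off the value at B3LYP/def2-SVP, and the result estimates that step's reaction energy at B3LYP-D3(BJ)/def2-SVP; 2.2 kcal/mol is the margin, that span's farthest reach from its median; such a margin covers the move from one level to the other and says nothing of the error left at the second. For this step the rule yields -49.0 kcal/mol less 7.0 kcal/mol, that is -56.0 kcal/mol; the calculation at B3LYP-D3(BJ)/def2-SVP has -57.4 kcal/mol, 1.4 kcal/mol away, inside the margin.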